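Notes on this one, reacting atoms as drawn. In `CC/[N:1]=[N+:9](/C)[O-:3]` the chain starts with an ethyl group on N1, crosses the double bond to N9, and ends at O3. N9 also carries a methyl group and has a formal plus charge; O3 has a formal minus charge and carries nothing beyond N9. That gives a connected row of three atoms, N1, N9 and O3, with an ethyl group at one nitrogen and a methyl group at the other. The partner `[CH2:6]=[CH2:5]` is plain: C5 and C6 are two methylene ends joined by a double bond, with no substituent on either.

Now the product, `CC[N:1]1[CH2:6][CH2:5][O:3][N:9]1C`. N1 is bonded to C6 and O3 is bonded to C5, so the ends of the row have been tied to the two carbons and a ring closes. Going round it: N1, N9, O3, C5, C6, five atoms, all joined by single bonds. Two bonds form, N1-C6 and O3-C5. N1-N9 drops to a single bond, and so does C6-C5. The ethyl group stays on N1 and the methyl group on N9. The product as drawn carries no formal charges, so the plus on N9 and the minus on O3 are gone.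

That leaves three things open. Where along the path does the transition state lie? How high is it? And do N1-C6 and O3-C5 change together, or does one go ahead of the other?

Two conventions to pin down for later reading. What follows is electronic energy at B3LYP-D3(BJ)/def2-SVP in the gas phase wherever nothing else is named, with each barrier counted from the complex of the two partners. Bond orders are Wiberg bond orders in the IAO basis.

Start at the reactant end, looking at the two gaps that have to close, N1 to C6 and O3 to C5. 2% into the stretch of the path in which the bonds change, the electronic energy at B3LYP-D3(BJ)/def2-SVP in the gas phase stands at 9.4 kcal/mol above the complex of the two partners; N1-C6 is 2.60 Å long (bond order 0.05), O3-C5 is 2.51 Å long (0.06).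

The next place to look is the top of the path, where the energy peaks. The transition state comes at 54% of the stretch of the path in which the bonds change, and judged by how far the bond changes have come, the transition state is central. The climb comes out as a 26.3 kcal/mol barrier in electronic energy above the complex of the two partners at B3LYP-D3(BJ)/def2-SVP in the gas phase. Beside it stands a 28.9 kcal/mol barrier in electronic energy above the complex of the two partners at ωB97M-V/def2-TZVP//B3LYP-D3(BJ)/def2-SVP in the gas phase.

Now the question of order, with both new bonds in view. Along the path N1-C6 and O3-C5 change together, and at the transition state, N1-C6 and O3-C5 are about equally far along. Taking each bond on its own, N1-C6 is half changed at 56% of the stretch of the path in which the bonds change, and O3-C5 is half changed at 57% of that stretch. For the shape of the whole profile, the path runs in one stage.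

The remaining place to look is the product end of the stretch, with the two new ring bonds as the thing to check. 97% into the stretch of the path in which the bonds change, the electronic energy at B3LYP-D3(BJ)/def2-SVP in the gas phase stands at 2.2 kcal/mol below the complex of the two partners; N1-C6 is 1.59 Å long (bond order 0.93), O3-C5 is 1.56 Å long (0.89).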